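`Fc1cccc([N:2]=[N+:8]=[N-:4])c1.C/[CH:9]=[CH:6]/C=O`

One group changes and nothing else: the substituent on N2. In one reaction the azide is `[N-:4]=[N+:8]=[N:2]c1cccc(F)c1`, with a 3-fluorophenyl group on N2. In the other it is `CC(C)N=[N+]=[N-]`, with an isopropyl group in that same place. The partner is `C/C=C/C=O` both times.

Now I place the change. I take the labelled reaction of the aryl case: `Fc1cccc([N:2]=[N+:8]=[N-:4])c1.C/[CH:9]=[CH:6]/C=O>>C[C@H:9]1[N:2](c2cccc(F)c2)[N:8]=[N:4][C@@H:6]1C=O`. N2 carries the group, N8 is the middle nitrogen, and N4 is the terminal one. C9 carries the methyl group and C6 carries the aldehyde group. N2-C9 forms at one end. N4-C6 forms at the other. N2, N8, N4, C6 and C9 end up in a ring of five atoms. I commit to this: the group stands directly on an atom that gains a bond. N4-C6 sits at the other end of the azide, with N8 between N4 and N2.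

That leaves me three questions. How high is the barrier with each group? Does the swap reach N2-C9 alone, or N4-C6 as well? Where does each step end?

The barrier comes first. I fix my frame for the energies: the level is ωB97M-V/def2-TZVP//B3LYP-D3(BJ)/def2-SVP in the gas phase and the energies are given in electronic energy, unless something else is named; a barrier is counted from the separated molecules. In the calculation, from the isopropyl member to the 3-fluorophenyl member the barrier in electronic energy above the separated molecules at ωB97M-V/def2-TZVP//B3LYP-D3(BJ)/def2-SVP in the gas phase goes up by 3.4 kcal/mol, from 15.2 kcal/mol to 18.6 kcal/mol.

Now the transition states, one member beside the other. I start at the atom that carries the group. For how far a bond has come I use one measure: bond orders are Wiberg bond orders in the IAO basis, at B3LYP-D3(BJ)/def2-SVP. The bond to ask about is N2-C9. How far has it come in each member? The share of its change in bond order that N2-C9 has made at the transition state of the isopropyl member, 44%, is larger than that at the transition state of the 3-fluorophenyl member, 38%.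

Next I walk across the azide to N4-C6, and I take the mean of the two forming bonds with it. The two members are about the same in the mean share of their change in bond order that the two forming bonds have made and the share of its change in bond order that N4-C6 has made, all at the transition state. Inside the aryl case I set the two new bonds against each other. At the transition state of the 3-fluorophenyl member, N2-C9 and N4-C6 are about equally far along.

How evenly do the bond changes run in each member? The synchronicity at the transition state of the isopropyl member, 0.79, is smaller than that at the transition state of the 3-fluorophenyl member, 0.93. And where on the path do the two saddle points sit? The transition state is early in both members.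

Then the end of the step. The 3-fluorophenyl member arrives at `C[C@@H:9]1[C@@H:6](C=O)[N:4]=[N:8][N:2]1c1cccc(F)c1` and the isopropyl member at `CC(C)[N:2]1[N:8]=[N:4][C@@H:6](C=O)[C@@H:9]1C`. In each, N2 is bonded to C9 and N4 to C6, and the ring is shut. How do the two ends compare in energy? The reaction energy in electronic energy between the separate, relaxed molecules of the two sides at ωB97M-V/def2-TZVP//B3LYP-D3(BJ)/def2-SVP in the gas phase for the isopropyl member, -26.5 kcal/mol, and that for the 3-fluorophenyl member, -26.8 kcal/mol, are about the same.

One more look at the pair of barriers, now from the method behind the geometries. The barrier in electronic energy above the separated molecules at B3LYP-D3(BJ)/def2-SVP in the gas phase for the isopropyl member, 8.9 kcal/mol, is lower than that for the 3-fluorophenyl member, 12.1 kcal/mol.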